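`CC(C)/[CH:3]=[S+:2]/[O-:4].C[C:1]#[C:6]Br`

I start with what is drawn. The alkyne `C[C:1]#[C:6]Br` carries a methyl group on C1 and a bromine on C6. Its partner comes in two forms, and both have the chain C3, S2, O4. One is the isopropyl member, `CC(C)/[CH:3]=[S+:2]/[O-:4]`. The other is the 4-fluorophenyl member, `[O-:4]/[S+:2]=[CH:3]/c1ccc(F)cc1`. The one change is the group on C3. C3 forms a new bond in this step. The change therefore sits right on a reacting atom. In the 4-fluorophenyl group, the fluorine stands at the far end of the ring, further off.

I write down the bonds. C3-C1 and O4-C6 are the two that form. C3-S2 drops to a single bond. C1-C6 goes from triple to double as drawn. The product ring has five atoms: C3, S2, O4, C6 and C1.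

What should the change do? From the structures, the forecaster reasoned that an aryl ring on C3 would conjugate with the carbon-sulfur double bond and lower the energy of the separated reactant. The forecaster thought that this conjugation would be switched off on the way to the ring, and that the aryl member would pay for it in the barrier. The forecaster judged that the isopropyl group would offer only weak help to the reactant, and that it would have less to lose. Its branching was expected to bring only a mild cost as C3-C1 forms. The forecaster concluded that the isopropyl member would have the lower barrier, and it guessed the size of the gap.

Energies are given in electronic energy at ωB97M-V/def2-TZVP//B3LYP-D3(BJ)/def2-SVP in the gas phase, unless something else is named, and a barrier is counted from the separated molecules. As to the ranking of the two members, the blind forecast that the isopropyl member would have the lower barrier does not hold: the barrier in electronic energy above the separated molecules at ωB97M-V/def2-TZVP//B3LYP-D3(BJ)/def2-SVP in the gas phase for the 4-fluorophenyl member, 20.8 kcal/mol, is lower than that for the isopropyl member, 24.1 kcal/mol. The blind forecast of 2.0 kcal/mol for the gap by which the isopropyl member would lie below the other, both barriers taken in electronic energy above the separated molecules at ωB97M-V/def2-TZVP//B3LYP-D3(BJ)/def2-SVP in the gas phase, came out 5.3 kcal/mol too large. Set down on its own, the barrier in electronic energy above the separated molecules at ωB97M-V/def2-TZVP//B3LYP-D3(BJ)/def2-SVP in the gas phase of the 4-fluorophenyl member lies 3.3 kcal/mol below that of the isopropyl member.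

Now I look inside each transition state. By bond order is meant the Wiberg bond order in the IAO basis, by charge the IAO charge, at B3LYP-D3(BJ)/def2-SVP. The group stands on C3. The bond to ask about now is C3-C1, and then O4-C6. C3-C1 and O4-C6 are about equally far along at the transition state of the isopropyl member. I turn to the other member, and at the transition state of the 4-fluorophenyl member, C3-C1 and O4-C6 are about equally far along.

Where on the path do the two saddle points stand? The transition state is early in both members. I set the two members side by side, and the two members are about the same in the mean share of their change in bond order that the two forming bonds have made, the charge on C3, the charge on O4, the charge on C1, the charge on C6 and the synchronicity, all at the transition state.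

Next, where the step ends: in the five-membered ring. The reaction energy in electronic energy between the separate, relaxed molecules of the two sides at ωB97M-V/def2-TZVP//B3LYP-D3(BJ)/def2-SVP in the gas phase for the isopropyl member, -55.9 kcal/mol, and that for the 4-fluorophenyl member, -55.1 kcal/mol, are about the same.

Last, I go back to the barriers at the geometry's own level: the barrier in electronic energy above the separated molecules at B3LYP-D3(BJ)/def2-SVP in the gas phase for the isopropyl member, 14.0 kcal/mol, is higher than that for the 4-fluorophenyl member, 11.6 kcal/mol.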